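The two partners can be read directly from their drawings. In the azide `COC(=O)[N:4]=[N+:3]=[N-:2]`, N4 carries the methoxycarbonyl group, N3 is the central nitrogen and N2 is the terminal nitrogen, bonded to N3 alone. In the alkene `COC(=O)[CH:7]=[CH2:9]`, C7 carries the ester group and one hydrogen, and C9 is a methylene end. Each partner thus has a substituted end and an unsubstituted end, and the fork lies in which nitrogen meets which carbon.

Two bonds form on each path, and each product is a ring of five atoms. On the path called substituted carbon at substituted nitrogen, drawn as `COC(=O)[N:4]=[N+:3]=[N-:2].COC(=O)[CH:7]=[CH2:9]>>COC(=O)[N:4]1[N:3]=[N:2][CH2:9][C@H:7]1C(=O)OC`, N4-C7 forms and N2-C9 forms, giving `COC(=O)[C@@H]1CN=NN1C(=O)OC`. On the path called substituted carbon at terminal nitrogen, drawn as `COC(=O)[N:4]=[N+:3]=[N-:2].COC(=O)[CH:7]=[CH2:9]>>COC(=O)[N:4]1[N:3]=[N:2][C@@H:7](C(=O)OC)[CH2:9]1`, N4-C9 forms and N2-C7 forms, giving `COC(=O)[C@H:7]1[CH2:9][N:4](C(=O)OC)[N:3]=[N:2]1`. C7-C9 drops to a single bond on both paths, and N4-N3 drops to a single bond as well.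

What would the structures alone lead one to expect? The forecaster reasoned that C9 would be the electrophilic site of the alkene and that C7 would tolerate negative charge through its ester. The forecaster mistook N2 for the nucleophilic end of the azide and N4 for its electrophilic end, whereas in an azide the substituted nitrogen is the nucleophilic end and the terminal nitrogen the electrophilic one. From that mistaken premise it reasoned that N2 should reach for C9 first, with charge building on C7 that the ester would stabilise. The rival pairing was thought to force N2 onto the carbon that would lack electrophilic character. The forecaster expected that the substituted carbon at substituted nitrogen path would have the lower barrier. The forecaster guessed a size for the gap between the two barriers as well.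

Energies are given in electronic energy at ωB97M-V/def2-TZVP//B3LYP-D3(BJ)/def2-SVP in the gas phase and a barrier is counted from the separated molecules, unless something else is named. On the ordering of the two paths, the blind forecast that the substituted carbon at substituted nitrogen path would have the lower barrier does not hold: the barrier in electronic energy above the separated molecules at ωB97M-V/def2-TZVP//B3LYP-D3(BJ)/def2-SVP in the gas phase on the substituted carbon at terminal nitrogen path, 17.8 kcal/mol, is lower than that on the substituted carbon at substituted nitrogen path, 19.7 kcal/mol. As for the size of the gap, the blind forecast of 1.5 kcal/mol for the gap by which the substituted carbon at substituted nitrogen path would lie below the other, both barriers taken in electronic energy above the separated molecules at ωB97M-V/def2-TZVP//B3LYP-D3(BJ)/def2-SVP in the gas phase, came out 3.4 kcal/mol too large. The substituted carbon at terminal nitrogen path is favoured over the substituted carbon at substituted nitrogen path, of the paths computed, and the barrier in electronic energy above the separated molecules at ωB97M-V/def2-TZVP//B3LYP-D3(BJ)/def2-SVP in the gas phase of the substituted carbon at substituted nitrogen path lies 1.9 kcal/mol above that of the substituted carbon at terminal nitrogen path.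

The two transition states can now be set side by side, one question at a time. By bond order is meant the Wiberg bond order in the IAO basis, by charge the IAO charge, at B3LYP-D3(BJ)/def2-SVP. The reacting atoms form a ring of five atoms at each transition state, and the ester group on C7 is s-cis in both. How far apart are the atoms of the new bonds? Taking the first saddle point, N2-C9 at the transition state of the substituted carbon at substituted nitrogen path, 2.04 Å, is shorter than N4-C7, 2.17 Å. At its rival, N2-C7 at the transition state of the substituted carbon at terminal nitrogen path, 2.25 Å, is longer than N4-C9, 2.06 Å. On the position of these saddle points along the paths, the transition state is early in both paths.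

Charge is the next question. On the two outer nitrogens, the two paths are about the same in the charge on N4 and the charge on N2, all at the transition state. The alkene carbons carry -0.13 e on C7 at the transition state of the substituted carbon at substituted nitrogen path and -0.26 e on C9. The same two carbons of the rival saddle point carry -0.22 e on C7 at the transition state of the substituted carbon at terminal nitrogen path and -0.19 e on C9.

The two rings themselves remain to be compared. The reaction energy in electronic energy between the separate, relaxed molecules of the two sides at ωB97M-V/def2-TZVP//B3LYP-D3(BJ)/def2-SVP in the gas phase on the substituted carbon at terminal nitrogen path, -28.3 kcal/mol, and that on the substituted carbon at substituted nitrogen path, -29.2 kcal/mol, are about the same. For a second pair of barriers, the barrier in electronic energy above the separated molecules at B3LYP-D3(BJ)/def2-SVP in the gas phase on the substituted carbon at substituted nitrogen path, 12.6 kcal/mol, is higher than that on the substituted carbon at terminal nitrogen path, 11.0 kcal/mol.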